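A ring of six reacting atoms stands at the saddle point of the step `CO[c:4]1o[cH:5][cH:8][cH:1]1.CC(C)OC[CH:3]=[O:9]>>CO[C@:4]12O[C@H:5]([CH:8]=[CH:1]1)[C@H:3](COC(C)C)[O:9]2`, running through C4, C1, C8, C5, C3 and O9, and the transition state is endo.

On the left, a five-membered ring holds C4, C1, C8, C5 and one oxygen atom, and C4 carries the methoxy group. In the second molecule, an aldehyde, C3 is doubly bonded to O9 and carries the isopropoxymethyl side chain. As drawn, C5-C3 and C4-O9 form as new bonds. C8-C1 rises to a double bond, while C5-C8, C1-C4 and C3-O9 each drop to a single bond. In the product, the former ring oxygen bridges C4 and C5, and C4 bears three oxygen atoms. The step drawn here, read from left to right, is a hetero-Diels-Alder reaction of a diene with a heterodienophile.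

The saddle point and the minima on both sides were optimised at B3LYP-D3(BJ)/def2-SVP, and each further level in this text is a single point on those geometries. Here the level is B3LYP-D3(BJ)/def2-SVP in the gas phase, energies are told in electronic energy and a barrier is measured from the separated molecules, save where something else is named. How high does the saddle point stand at the level of its own geometry, and what does each further level give for it? Does the sign of the reaction energy stay the same from level to level? How far does each barrier lie from the reference?

The calculation starts from a barrier of 9.4 kcal/mol above the separated molecules, in electronic energy at B3LYP-D3(BJ)/def2-SVP in the gas phase. The first single point yields a barrier of 15.3 kcal/mol above the separated molecules, in electronic energy at B3LYP/6-31G(d)//B3LYP-D3(BJ)/def2-SVP in the gas phase. Next in the series stands a barrier of 6.1 kcal/mol above the separated molecules, in electronic energy at PBE0-D3(BJ)/def2-SVP//B3LYP-D3(BJ)/def2-SVP in the gas phase. The next two levels differ in basis set. One gives a barrier of 12.1 kcal/mol above the separated molecules, in electronic energy at M06-2X/6-311+G(d,p)//B3LYP-D3(BJ)/def2-SVP in the gas phase, and the other gives a barrier of 13.8 kcal/mol above the separated molecules, in electronic energy at M06-2X/def2-TZVP//B3LYP-D3(BJ)/def2-SVP in the gas phase. The series closes on a barrier of 11.2 kcal/mol above the separated molecules, in electronic energy at ωB97X-D/def2-SVP//B3LYP-D3(BJ)/def2-SVP in the gas phase.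

Now the two sides of the step. A negative sign places the relaxed product beneath the separated reactants. The geometry's own level gives a reaction energy of -4.1 kcal/mol between the separate, relaxed molecules of the two sides, in electronic energy at B3LYP-D3(BJ)/def2-SVP in the gas phase. In the same order of levels, the single points begin with a reaction energy of 0.7 kcal/mol between the separate, relaxed molecules of the two sides, in electronic energy at B3LYP/6-31G(d)//B3LYP-D3(BJ)/def2-SVP in the gas phase. Then comes a reaction energy of -11.6 kcal/mol between the separate, relaxed molecules of the two sides, in electronic energy at PBE0-D3(BJ)/def2-SVP//B3LYP-D3(BJ)/def2-SVP in the gas phase. The two levels that differ in basis set give a reaction energy of -7.5 kcal/mol between the separate, relaxed molecules of the two sides, in electronic energy at M06-2X/6-311+G(d,p)//B3LYP-D3(BJ)/def2-SVP in the gas phase and a reaction energy of -5.9 kcal/mol between the separate, relaxed molecules of the two sides, in electronic energy at M06-2X/def2-TZVP//B3LYP-D3(BJ)/def2-SVP in the gas phase. The last entry is a reaction energy of -7.9 kcal/mol between the separate, relaxed molecules of the two sides, in electronic energy at ωB97X-D/def2-SVP//B3LYP-D3(BJ)/def2-SVP in the gas phase.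

The barriers can now be set against the level of the geometry, one single point at a time. For the opening level of the series, with B3LYP-D3(BJ)/def2-SVP as the reference, B3LYP/6-31G(d)//B3LYP-D3(BJ)/def2-SVP gives a barrier, counted from the separated molecules, that is 5.9 kcal/mol higher, in electronic energy in the gas phase. For the next level, with B3LYP-D3(BJ)/def2-SVP as the reference, PBE0-D3(BJ)/def2-SVP//B3LYP-D3(BJ)/def2-SVP gives a barrier, counted from the separated molecules, that is 3.3 kcal/mol lower, in electronic energy in the gas phase. Of the two levels that differ in basis set, the one named earlier comes next: with B3LYP-D3(BJ)/def2-SVP as the reference, M06-2X/6-311+G(d,p)//B3LYP-D3(BJ)/def2-SVP gives a barrier, counted from the separated molecules, that is 2.7 kcal/mol higher, in electronic energy in the gas phase. For its partner, with B3LYP-D3(BJ)/def2-SVP as the reference, M06-2X/def2-TZVP//B3LYP-D3(BJ)/def2-SVP gives a barrier, counted from the separated molecules, that is 4.4 kcal/mol higher, in electronic energy in the gas phase. To close the series, with B3LYP-D3(BJ)/def2-SVP as the reference, ωB97X-D/def2-SVP//B3LYP-D3(BJ)/def2-SVP gives a barrier, counted from the separated molecules, that is 1.8 kcal/mol higher, in electronic energy in the gas phase.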